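The forecaster's first thought on seeing the structures was to ask which atoms would have to join. The reaction as drawn is `COC(=O)[C:6](C(=O)OC)=[N+:2]=[N-:3].c1coc([C:8]#[CH:9])c1>>COC(=O)[C:6]1(C(=O)OC)[N:2]=[N:3][CH:9]=[C:8]1c1ccco1`. As drawn, from left to right, this step is a 1,3-dipolar cycloaddition of a diazo compound to an alkyne. Partner A is `COC(=O)[C:6](=[N+:2]=[N-:3])C(=O)OC`, which bears N2, N3 and C6, and partner B is `[CH:9]#[C:8]c1ccco1`, which bears C8 and C9. Partner A carries the diazo unit on C6, with N2 between C6 and N3, and C6 also bears two ester groups. Partner B is a terminal alkyne: C9 carries hydrogen and C8 bears the furan ring. Two bonds form, C6-C8 and N3-C9, and these close a five-membered ring that runs C6, N2, N3, C9, C8. As drawn, C6-N2 drops to a single bond and the triple bond C8-C9 drops to a double bond. In the product, C6 is a saturated ring carbon holding both ester groups.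

The forecaster reasoned that the two ester groups on C6 would pull electron density out of the diazo unit. It argued that they would also reduce the nucleophilicity of C6, and that the approach of C6 to C8 would be the reluctant part of the bond formation. The furan ring was thought to conjugate with the triple bond and make the alkyne a donor. In the forecaster's view the largest donor coefficient would sit on C9 and the acceptor character of the dipole would be concentrated on N3. The forecaster expected N3-C9 to be the shorter forming bond at the transition state, and it expected C6-C8 to remain clearly longer. The forecaster judged diazo compounds stabilised by two carbonyl groups to be sluggish dipoles. It reasoned that the loss of translational and rotational freedom in a two-molecule step would add an entropic penalty to the free-energy barrier. It expected a free-energy barrier made up of an intrinsic electronic part and that penalty. The forecaster assumed a fairly exothermic step. It pictured a transition state that would be central, with one bond clearly formed and the other still long.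

The calculation opens with the frontier orbitals of the separated partners. Partner A has the HOMO of partner A at -7.2 eV at B3LYP-D3(BJ)/def2-SVP and the LUMO of partner A at -2.3 eV at B3LYP-D3(BJ)/def2-SVP. Partner B has the HOMO of partner B at -6.2 eV at B3LYP-D3(BJ)/def2-SVP and the LUMO of partner B at -0.9 eV at B3LYP-D3(BJ)/def2-SVP. Across the two partners, the gap from the HOMO of partner B to the LUMO of partner A at B3LYP-D3(BJ)/def2-SVP, 3.9 eV, is smaller than the gap from the HOMO of partner A to the LUMO of partner B at B3LYP-D3(BJ)/def2-SVP, 6.3 eV. Attention then moves to the saddle point, where the reacting atoms form a ring of five atoms. The two contacts that must become bonds are the natural measure of this structure. The optimised structure has a C6-C8 distance of 2.35 Å at the transition state. The forecast of 2.55 Å for C6-C8 was 0.20 Å too long. The nitrogen end of the dipole shows an N3-C9 distance of 2.02 Å. The forecast of 2.22 Å for N3-C9 was 0.20 Å too long. The closed ring has a C6-C8 distance of 1.51 Å at the product end of the path and an N3-C9 distance of 1.41 Å.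

Distances leave the electronic change open, so bond orders come in here. By bond order is meant the Wiberg bond order in the IAO basis, by charge the IAO charge, at B3LYP-D3(BJ)/def2-SVP. The forming bonds have reached a bond order of 0.26 for C6-C8 at the transition state and a bond order of 0.41 for N3-C9. The bonds already present in the partners stand at a bond order of 1.20 for C6-N2, a bond order of 2.38 for C8-C9 and a bond order of 2.27 for N2-N3. C6-C8 has covered 27% of the way to its product bond order, and N3-C9 has covered 36% of the way to its product bond order. On average the two forming bonds stand at 31% of their change in bond order. The calculation condenses the two forming bonds into a synchronicity of 0.85 at the transition state. Along the path the bonds change in one stage. As to where the saddle point lies on that path, the blind forecast that the transition state would be central does not hold: the saddle point is early.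

The energies of the step remain, and one convention covers them. The setting, unless another is named: free energy (low modes after Grimme, 1 M), ωB97M-V/def2-TZVP//B3LYP-D3(BJ)/def2-SVP, the gas phase, with a barrier measured from the separated molecules. The step as a whole carries a -30.4 kcal/mol reaction energy in free energy (low modes after Grimme, 1 M) between the separate, relaxed molecules of the two sides at ωB97M-V/def2-TZVP//B3LYP-D3(BJ)/def2-SVP in the gas phase. A continuum medium enters next. At B3LYP-D3(BJ)/def2-SVP, in electronic energy, the SMD (solvation model based on density) continuum model of toluene in place of the gas phase raises the barrier, counted from the separated molecules, by 1.2 kcal/mol. At B3LYP-D3(BJ)/def2-SVP, in electronic energy, the SMD (solvation model based on density) continuum model of acetonitrile in place of the gas phase raises the barrier, counted from the separated molecules, by 2.1 kcal/mol. The height of the barrier itself remains to be read across the levels. Level after level on the same structures (the saddle point and the minima on both sides, from B3LYP-D3(BJ)/def2-SVP), the barrier in free energy (low modes after Grimme, 1 M) above the separated molecules in the gas phase reads 28.2 kcal/mol at B3LYP-D3(BJ)/def2-SVP, 37.6 kcal/mol at B3LYP/6-31G(d), 32.6 kcal/mol at B3LYP-D3(BJ)/def2-TZVP, 31.3 kcal/mol at PBE0-D3(BJ)/def2-TZVP and 33.4 kcal/mol at ωB97M-V/def2-TZVP. The blind forecast of 28.0 kcal/mol for the barrier in free energy (low modes after Grimme, 1 M) above the separated molecules at ωB97M-V/def2-TZVP//B3LYP-D3(BJ)/def2-SVP in the gas phase was 5.4 kcal/mol too low.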